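Look with me at the step as drawn: `Fc1c(F)c(F)c(/[CH:6]=[CH:7]\[CH2:8][SiH3:3])c(F)c1F>>Fc1c(F)c(F)c([C@@H:6]([CH:7]=[CH2:8])[SiH3:3])c(F)c1F`. What sits on the reacting atoms? On the left, C8 is a methylene carbon that carries the silyl group through Si3. Next to it stands C7, which bears one hydrogen and is double-bonded to C6. C6 bears one hydrogen and the aromatic ring, a ring of six carbons with five fluorines on it.

And on the right? Si3 now sits on C6, next to the ring, and C7 and C8 make up a vinyl group with a methylene end. Which bonds must change? Si3-C6 forms and Si3-C8 breaks. C8-C7 rises to a double bond, and C7-C6 drops to a single bond.

As drawn, from left to right, this step is a 1,3-silyl shift of an allylsilane.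

Now some open questions. How high is the saddle point between these two ends? Does that height stay put when you change the method? And where does the path end, measured from where it started? Keep in mind that one and the same saddle point can carry several barrier numbers, all of them correct.

So you need a convention: barriers are counted from the reactant at its lowest located minimum; unless something else is named they are given in electronic energy, in the gas phase, at ωB97M-V/def2-TZVP//B3LYP-D3(BJ)/def2-SVP. For this step, the calculation finds a barrier in electronic energy above the reactant at its lowest located minimum at ωB97M-V/def2-TZVP//B3LYP-D3(BJ)/def2-SVP in the gas phase that comes to 47.9 kcal/mol.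

What happens if you keep the geometries and change only the method? On the geometries optimised at B3LYP-D3(BJ)/def2-SVP, the saddle point's and those of the minima on both sides, the barrier in electronic energy above the reactant at its lowest located minimum in the gas phase comes to 48.7 kcal/mol at B3LYP-D3(BJ)/def2-SVP, 48.0 kcal/mol at M06-2X/6-31G(d), 48.4 kcal/mol at ωB97X-D/def2-TZVP and 47.9 kcal/mol at ωB97M-V/def2-TZVP.

How far does each number move from the one belonging to the method that built the geometries? Take one comparison: going from B3LYP-D3(BJ)/def2-SVP to M06-2X/6-31G(d)//B3LYP-D3(BJ)/def2-SVP, in electronic energy in the gas phase, moves the barrier, counted from the reactant at its lowest located minimum, by 0.7 kcal/mol, which counts as about the same. Now the other: going from B3LYP-D3(BJ)/def2-SVP to ωB97X-D/def2-TZVP//B3LYP-D3(BJ)/def2-SVP, in electronic energy in the gas phase, moves the barrier, counted from the reactant at its lowest located minimum, by 0.3 kcal/mol, which counts as about the same.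

Finally, where does the step lead?

The path ends with a reaction energy in electronic energy between the minima at the two ends of the path at ωB97M-V/def2-TZVP//B3LYP-D3(BJ)/def2-SVP in the gas phase that comes to 4.3 kcal/mol. The step shows a reaction energy in electronic energy between the minima at the two ends of the path at B3LYP-D3(BJ)/def2-SVP in the gas phase that comes to 5.6 kcal/mol.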